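Let us start with what is drawn on the board, `[CH:8]1=[C:3](C2CCC2)[CH2:5][N:9]=[N:2][CH2:6]1`. It is a six-membered ring, and a cyclobutyl group sits on C3. C3 is double-bonded to C8, and N2 is double-bonded to N9. The methylene carbon C5 links C3 to N9, and the methylene carbon C6 links C8 to N2. Nothing else is attached to the ring.

Now we follow the bonds. C5-N9 and C6-N2 break, and the ring falls apart into `[CH2:6]=[CH:8][C:3](=[CH2:5])C1CCC1` and `[N:9]#[N:2]`. C5-C3 and C8-C6 each rise to a double bond, C3-C8 drops to a single bond, and N2-N9 rises to a triple bond.

How high should the climb be, judging from the structures alone? The forecaster reasoned that dinitrogen would be an exceptionally good fragment to expel. It reasoned that the incipient triple bond should already help at the transition state. The forecaster judged that the cyclic azo compound should start high in energy. It expected the cyclobutyl group neither to impede nor to help much.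

And the energy of the whole step? The forecaster reasoned that two carbon-nitrogen single bonds would be lost and one carbon-carbon pi bond gained. It expected the nitrogen pair and the conjugation of the new diene to add to that balance. The forecaster concluded that the step should be exothermic because of the strength of the nitrogen triple bond.

Let us agree on the terms of the count: the level is ωB97M-V/def2-TZVP//B3LYP-D3(BJ)/def2-SVP in the gas phase and the energies are given in electronic energy, unless something else is named; a barrier is counted from the reactant at its lowest located minimum.

For the passage over the saddle point, the calculation finds a barrier in electronic energy above the reactant at its lowest located minimum at ωB97M-V/def2-TZVP//B3LYP-D3(BJ)/def2-SVP in the gas phase that comes to 13.8 kcal/mol. The blind forecast of 29.0 kcal/mol for the barrier in electronic energy above the reactant at its lowest located minimum at ωB97M-V/def2-TZVP//B3LYP-D3(BJ)/def2-SVP in the gas phase came out 15.2 kcal/mol too high.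

Turning to the two sides of the equation, we have a -35.6 kcal/mol reaction energy in electronic energy between the separate, relaxed molecules of the two sides at ωB97M-V/def2-TZVP//B3LYP-D3(BJ)/def2-SVP in the gas phase. The blind forecast of -45.0 kcal/mol for the reaction energy in electronic energy between the separate, relaxed molecules of the two sides at ωB97M-V/def2-TZVP//B3LYP-D3(BJ)/def2-SVP in the gas phase came out 9.4 kcal/mol too low.

Where does the count of the barrier begin? This path offers us a second starting point, and from it the calculation reports a barrier in electronic energy above the minimum at the reactant end of the path at ωB97M-V/def2-TZVP//B3LYP-D3(BJ)/def2-SVP in the gas phase that comes to 13.6 kcal/mol.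

Next we vary the method on fixed structures. Keeping the structures of the saddle point and of the minima on both sides as B3LYP-D3(BJ)/def2-SVP gave them, the barrier in electronic energy above the reactant at its lowest located minimum in the gas phase is 10.6 kcal/mol at B3LYP-D3(BJ)/def2-SVP, 9.9 kcal/mol at B3LYP/6-31G(d), 12.9 kcal/mol at M06-2X/def2-TZVP and 13.8 kcal/mol at ωB97M-V/def2-TZVP. We can take the shifts one at a time. For the smaller basis, set against B3LYP-D3(BJ)/def2-SVP, B3LYP/6-31G(d)//B3LYP-D3(BJ)/def2-SVP moves the barrier, counted from the reactant at its lowest located minimum, by 0.7 kcal/mol, which counts as about the same, both in electronic energy in the gas phase (this shift includes the effect of dropping the dispersion correction). Then, for the third functional, set against B3LYP-D3(BJ)/def2-SVP, M06-2X/def2-TZVP//B3LYP-D3(BJ)/def2-SVP raises the barrier, counted from the reactant at its lowest located minimum, by 2.2 kcal/mol, both in electronic energy in the gas phase.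

The medium comes at the end of our board, and we begin with toluene: going from the gas phase to a conductor-like polarizable continuum model of toluene at B3LYP-D3(BJ)/def2-SVP, in electronic energy, raises the barrier, counted from the reactant at its lowest located minimum, by 1.1 kcal/mol. Its second model gives a further entry: going from the gas phase to the SMD (solvation model based on density) continuum model of toluene at B3LYP-D3(BJ)/def2-SVP, in electronic energy, raises the barrier, counted from the reactant at its lowest located minimum, by 1.7 kcal/mol. Now acetonitrile: going from the gas phase to a conductor-like polarizable continuum model of acetonitrile at B3LYP-D3(BJ)/def2-SVP, in electronic energy, raises the barrier, counted from the reactant at its lowest located minimum, by 2.0 kcal/mol. And on the remaining line of the board, going from the gas phase to the SMD (solvation model based on density) continuum model of acetonitrile at B3LYP-D3(BJ)/def2-SVP, in electronic energy, raises the barrier, counted from the reactant at its lowest located minimum, by 2.8 kcal/mol.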